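What does this step make, and which bonds between its labelled atoms are new or gone? As drawn in `C[Si](C)(C)[C:8](=[CH2:4])[CH-:3][N+:7]#[C:1]C>>C[Si](C)(C)[C:8]1=[CH:3][N:7]=[C:1](C)[CH2:4]1`, a methyl group sits on C1, one hydrogen on C3, a trimethylsilyl group on C8, and two hydrogens on the methylene end C4. The step drawn here, read from left to right, is a 1,5-electrocyclisation of a C-vinyl nitrile ylide. The reactant is an open chain with two formal charges, positive on N7 and negative on C3. C1 is triply bonded to N7, N7 is singly bonded to C3, C3 is singly bonded to C8, and C8 is doubly bonded to C4. The reacting ends of this chain are C1 and C4. The product is a neutral five-membered ring of four carbons and one nitrogen, with no formal charges. C1-C4 is the one new bond on the product side, a single bond that closes the ring. No bond breaks. C8-C4 drops to a single bond, and C3-C8 rises to a double bond. C1-N7, a triple bond in the reactant, is a double bond in the product. All energies are electronic energies in the gas phase; by reaction energy is meant the difference between the reactant and the product, each at its lowest located minimum; the geometries come from B3LYP-D3(BJ)/def2-SVP and stay the same at both levels. The reaction energy of this step is -42.3 kcal/mol at B3LYP-D3(BJ)/def2-SVP, -42.0 kcal/mol at B3LYP-D3(BJ)/def2-TZVP: the reaction energy shifts by +0.3 kcal/mol. Over 99 counted steps of this class, shifts run from +0.6 kcal/mol to +1.9 kcal/mol in eight cases of ten, with a median of +1.2 kcal/mol; this step, one of those counted, lies under that span. On a further step of the class, the estimate of the reaction energy at B3LYP-D3(BJ)/def2-TZVP is the value at B3LYP-D3(BJ)/def2-SVP plus 1.2 kcal/mol, with a margin of 0.7 kcal/mol, that span's farthest reach from its median; the margin is on the shift between the two levels alone, not on how accurate either level is. For this step the rule yields -42.3 kcal/mol plus 1.2 kcal/mol, that is -41.1 kcal/mol; the value computed at B3LYP-D3(BJ)/def2-TZVP is -42.0 kcal/mol, a gap of 0.9 kcal/mol, outside the margin. This step's reaction energy is better taken from ωB97M-V/def2-TZVP, which on the same geometries gives -52.1 kcal/mol.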